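Take nothing on trust; read the drawing and check each label against it. The reaction is `Clc1ccc([CH:7]=[N+:3]=[N-:8])cc1.C[C:9]#[CH:2]>>C[C:9]1=[CH:2][C@H:7](c2ccc(Cl)cc2)[N:3]=[N:8]1`. The step drawn here, read from left to right, is a 1,3-dipolar cycloaddition of a diazo compound to an alkyne.

On the left, C7 carries one hydrogen and a chlorophenyl ring, and a double bond joins it to N3. N3 bears a formal plus charge and its neighbour N8, the terminal nitrogen, a formal minus charge. In the alkyne, C2 is the terminal carbon with its hydrogen, and C9 carries the methyl group. The substituents on the carbons stay where they are: on the right, C7 still holds the hydrogen and the chlorophenyl ring, C2 its hydrogen, C9 the methyl group.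

The labels settle the pairing. C7 joins C2, the carbon with the hydrogen, and N8 joins C9, the carbon with the methyl group. Two bonds form, C7-C2 and N8-C9. The product is drawn with a five-membered ring and with formal charges on none of its atoms. C7-N3 drops to a single bond. C2-C9 is drawn triple on the left and double on the right. N8-N3 is drawn double on both sides of the arrow.

A drawing holds no energies, so from here on the calculation has to speak, and each claim needs its number. Bond orders are Wiberg bond orders in the IAO basis. Unless the sentence names something else, read every energy as electronic energy at B3LYP-D3(BJ)/def2-SVP in the gas phase and every barrier as measured from the complex of the two partners. Along the path the bonds change in one stage.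

Where on the path does the transition state lie? The transition state comes at 31% of the stretch of the path in which the bonds change.

How far have the two forming bonds come there? The two forming bonds have made 27% of their change in bond order at the transition state, on average: by that measure (under 40% early, over 60% late) it is early; where it lies on the way, in per cent of the stretch, is another measure.

And how high is that transition state? The climb comes out as an 18.9 kcal/mol barrier at B3LYP-D3(BJ)/def2-SVP in the gas phase, in electronic energy, above the complex of the two partners. Beside it stands a 21.0 kcal/mol barrier at ωB97M-V/def2-TZVP//B3LYP-D3(BJ)/def2-SVP in the gas phase, in electronic energy, above the complex of the two partners.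

What do C7-C2 and N8-C9 look like on the far side of the transition state? Once 48% of the stretch of the path in which the bonds change lies behind, the electronic energy at B3LYP-D3(BJ)/def2-SVP in the gas phase has come to 13.8 kcal/mol above the complex of the two partners; C7-C2 measures 2.02 Å (bond order 0.57), N8-C9 measures 2.14 Å (0.47).

Do C7-C2 and N8-C9 ever reach a bond order close to one? Once 98% of that stretch lies behind, the energy has come to -36.5 kcal/mol; C7-C2 measures 1.55 Å (bond order 0.98), N8-C9 measures 1.57 Å (0.97). From the point at 98% of that stretch the energy has 7.2 kcal/mol yet to fall to the minimum at the product end of the path. For the whole step the calculation has a -43.7 kcal/mol reaction energy at B3LYP-D3(BJ)/def2-SVP in the gas phase, in electronic energy, between the minima at the two ends of the path.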